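`CC(=O)/[CH:1]=[N+:6](/C)[O-:7].[CH:8]#[CH:4]`

The question is what replacing the acetyl group on C1 of the dipole by a methyl group does to the barrier and the transition state of its cycloaddition with acetylene, `[CH:8]#[CH:4]`.

In `CC(=O)/[CH:1]=[N+:6](/C)[O-:7]` C1 carries an acetyl group, and in `C/[CH:1]=[N+:6](/C)[O-:7]` it carries a methyl group. In both, C1 also carries one hydrogen and is double-bonded to N6, which bears a methyl group, a formal positive charge and O7, the atom with the formal negative charge. The two members differ in nothing else. For the acetyl member the reaction is drawn as `CC(=O)/[CH:1]=[N+:6](/C)[O-:7].[CH:8]#[CH:4]>>CC(=O)[C@@H:1]1[N:6](C)[O:7][CH:4]=[CH:8]1`, and for the methyl member as `C/[CH:1]=[N+:6](/C)[O-:7].[CH:8]#[CH:4]>>C[C@@H:1]1[N:6](C)[O:7][CH:4]=[CH:8]1`. Two bonds form in the same step, C1-C8 and O7-C4, so a ring of five atoms closes. C1-N6 drops to a single bond, and the triple bond C8-C4 becomes a double bond. The varied group therefore stands directly on an atom that gains a bond.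

The forecaster reasoned that the acetyl group would pull electron density out of the dipole and would lower its empty orbital. It reasoned that this should tighten the orbital interaction with the triple bond. The forecaster expected a cost too, since the conjugation of the separated reactant would be lost as C1 turned tetrahedral. The forecaster thought that the methyl group would slightly raise the occupied orbital and would do nothing for the empty one. The forecaster concluded that the lowered empty orbital would outweigh the lost conjugation and that the acetyl member would have the lower barrier. The forecaster guessed a size for the gap as well.

Unless the sentence names something else, read every energy as electronic energy at ωB97M-V/def2-TZVP on geometries from B3LYP-D3(BJ)/def2-SVP in the gas phase and every barrier as measured from the separated molecules. The blind forecast that the acetyl member would have the lower barrier holds: the barrier in electronic energy above the separated molecules at ωB97M-V/def2-TZVP//B3LYP-D3(BJ)/def2-SVP in the gas phase for the methyl member, 14.5 kcal/mol, is higher than that for the acetyl member, 12.0 kcal/mol. On the size of the gap, the blind forecast of 1.5 kcal/mol for the gap by which the acetyl member would lie below the other, both barriers taken in electronic energy above the separated molecules at ωB97M-V/def2-TZVP//B3LYP-D3(BJ)/def2-SVP in the gas phase, came out 1.0 kcal/mol too small, which counts as a hit. In the calculation, the barrier in electronic energy above the separated molecules at ωB97M-V/def2-TZVP//B3LYP-D3(BJ)/def2-SVP in the gas phase of the methyl member lies 2.5 kcal/mol above that of the acetyl member.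

Now the transition state of each member. The acetyl member's is s-trans, and in both members the reacting atoms form a ring of five atoms. For what comes next, by bond order is meant the Wiberg bond order in the IAO basis, by charge the IAO charge, at B3LYP-D3(BJ)/def2-SVP. The transition state is early in both members. The two members are about the same in the share of its change in bond order that C1-C8 has made, the share of its change in bond order that O7-C4 has made and the charge on C4, all at the transition state.

The varied group stands on C1, so the charges come next, beginning at that atom. At C1, the charge on C1 at the transition state of the acetyl member, -0.09 e, is more negative than that at the transition state of the methyl member, -0.02 e. At the other end of the forming bond C1-C8, the charge on C8 at the transition state of the acetyl member, -0.24 e, is more positive than that at the transition state of the methyl member, -0.27 e. At O7, on the forming bond O7-C4, the charge on O7 at the transition state of the methyl member, -0.44 e, is more negative than that at the transition state of the acetyl member, -0.41 e.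

The step ends in the rings `CC(=O)[C@H]1C=CON1C` and `C[C@H]1C=CON1C`, and the reaction energy in electronic energy between the separate, relaxed molecules of the two sides at ωB97M-V/def2-TZVP//B3LYP-D3(BJ)/def2-SVP in the gas phase for the methyl member, -49.1 kcal/mol, is higher than that for the acetyl member, -50.4 kcal/mol. A second pair of barriers completes the answer: the barrier in electronic energy above the separated molecules at B3LYP-D3(BJ)/def2-SVP in the gas phase for the acetyl member, 8.6 kcal/mol, and that for the methyl member, 9.6 kcal/mol, are about the same.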